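Start with the rings of case A, `c1(c2ccccc2c([nH]n1)=O)Cc1ccc(F)[c:4]([C:3](=[O:5])[N:1]2[CH2:2]c3cnc(nc3C[CH2:6]2)N2CCCC2)[cH:7]1`. A benzene ring is fused to a lactam ring holding a pair of adjacent nitrogens, a methylene bridge joins that unit to a fluorobenzene ring, and C4 of the fluorobenzene ring carries the carbonyl carbon C3. Through C3 you reach N1, a member of a piperidine ring fused to a pyrimidine, and that pyrimidine carries a pyrrolidine. Now take case B, `N(=C(/c1ccc(c(F)c1)C(N[C@@H](C([C:11](=[O:9])[N:8]1[CH2:10]CC(C[CH2:12]1)CC(O)=O)(C)C)CC)=O)N1CCOCC1)/[H]`. A morpholine ring sits on an amidine carbon attached to a fluorobenzene ring, a secondary amide links that ring to a branched chain, and the chain ends at C11, whose nitrogen N8 belongs to a piperidine ring with an acetic acid arm on the carbon opposite N8.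

What turns in each drawing? The step, each time, is a rotation about the bond from carbon to nitrogen of a tertiary amide. In both, the nitrogen lies in a piperidine ring, with ring methylenes on either side: C2 and C6 in case A, C10 and C12 in case B. The difference lies across the carbonyl carbon: C3 holds the aromatic carbon C4, while C11 holds a saturated carbon bearing a pair of methyl groups. A neural network potential named OrbMol v2 supplied both energies and geometries.

Follow case A through its turn. In the first minimum C2 of case A stands on the side of O5, and in the second minimum C6 does. The torsion angle O5-C3-N1-C6 of case A moves from about -165° through 62° at the transition state to about -10°, and the torsion O5-C3-N1-C2 of case A moves from about 0° through -65° at the transition state to about 175°. At the saddle point C2 and C6 of case A straddle the carbonyl plane and lean toward O5. What happens to the axis itself? C3-N1 of case A moves from 1.36 Å through 1.44 Å at the saddle to 1.36 Å. And the nitrogen? The total of the bond angles around N1 of case A reads about 335° at the saddle, against 358° in the first minimum and 360° in the second minimum. And the carbonyl? C3-O5 of case A is 1.22 Å in the first minimum, 1.20 Å at the saddle point and 1.22 Å in the second minimum. Now step across C3. The group joined through C3-C4 of case A turns as well. The twist about C3-C4 (zero when flat) of case A reads about 5° in the transition structure, against about 50° in the first minimum and about 55° in the second minimum, and C3-C4 of case A moves from 1.50 Å through 1.49 Å in the transition state to 1.50 Å.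

What does the journey cost? Barriers count from the first minimum, as gas-phase electronic energy. The profile gives an 18.2 kcal/mol barrier for case A. A single starting conformer stands behind each barrier. The second minimum of case A sits 1.0 kcal/mol above the first, and you pay 17.2 kcal/mol for the reverse step of case A.

Turn to the other drawing. The side of O9 of case B is held by C12 in the first minimum and by C10 in the second minimum. C11-N8 of case B is 1.36 Å in the first minimum, 1.44 Å at the saddle and 1.37 Å in the second minimum. You find a barrier of 12.5 kcal/mol for case B, and the second minimum of case B sits 2.5 kcal/mol above the first.

Which barrier stands taller? Case A has the higher barrier, 5.7 kcal/mol above that of case B. Read that gap with both drawings beside you. The molecules differ in more than the groups beside the axis. Keep the pyrimidine, the morpholine and the acetic acid arm in view. One transition state was located per molecule, and more may exist. Where do the energies get their footing? OrbMol v2 approximates ωB97M-V/def2-TZVPD.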